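What is actually drawn? One molecule is `Cl[C:8]#[N+:3][N-:6]c1ccccc1`. In it C8 carries the chlorine, N6 carries the phenyl ring, and N3 stands between them with the formal positive charge, while N6 holds the formal negative one. The other molecule is `CO/[CH:4]=[CH:5]/C`. Here C4 carries the methoxy group, C5 carries the methyl group, and a double bond joins the two carbons.

Which bonds have to change? The two ends of the first molecule, C8 and N6, must each bond to one of the carbons of the double bond, and that can happen in two ways. One of them is drawn in full as `Cl[C:8]#[N+:3][N-:6]c1ccccc1.CO/[CH:4]=[CH:5]/C>>CO[C@@H:4]1[C:8](Cl)=[N:3][N:6](c2ccccc2)[C@H:5]1C`. On the methoxy-bearing carbon at carbon path, C8-C4 forms and N6-C5 forms, giving `CO[C@@H:4]1[C:8](Cl)=[N:3][N:6](c2ccccc2)[C@H:5]1C`. On the methoxy-bearing carbon at nitrogen path, C8-C5 forms and N6-C4 forms, giving `CO[C@@H:4]1[C@@H:5](C)[C:8](Cl)=[N:3][N:6]1c1ccccc1`. Each product holds a ring of five atoms, and in each C4-C5 drops to a single bond and C8-N3 drops from a triple to a double bond.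

Which of the two has the lower barrier? What would settle the matter is the height of two saddle points, and the drawing does not give that. An argument has to stand in for a number until the number arrives.

The forecaster reasoned that the oxygen lone pair would push electron density onto C5 and leave C4 the electrophilic end of the double bond. The forecaster thought that the chlorine on C8 would make that carbon the electrophilic end of the dipole, and that the phenyl ring would leave N6 the nucleophilic end. Pairing C8 with C5 and N6 with C4 should then be the matched arrangement, with positive charge developing on C4 next to the oxygen. The opposite pairing would bring two electrophilic carbons together, and it would leave the developing positive charge on a carbon with only a methyl group. The forecaster expected that the methoxy-bearing carbon at nitrogen path would have the lower barrier, and it guessed a definite size for the gap.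

Energies are given in electronic energy at ωB97M-V/def2-TZVP//B3LYP-D3(BJ)/def2-SVP in the gas phase and a barrier is counted from the separated molecules, unless something else is named. The blind forecast that the methoxy-bearing carbon at nitrogen path would have the lower barrier holds: the barrier in electronic energy above the separated molecules at ωB97M-V/def2-TZVP//B3LYP-D3(BJ)/def2-SVP in the gas phase on the methoxy-bearing carbon at nitrogen path, 4.0 kcal/mol, is lower than that on the methoxy-bearing carbon at carbon path, 5.5 kcal/mol. On the size of the gap, the blind forecast of 5.0 kcal/mol for the gap by which the methoxy-bearing carbon at nitrogen path would lie below the other, both barriers taken in electronic energy above the separated molecules at ωB97M-V/def2-TZVP//B3LYP-D3(BJ)/def2-SVP in the gas phase, came out 3.5 kcal/mol too large.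

A barrier is one number at one point of a path, and a sceptic also wants to know what the molecules are doing at that point. Bond orders are Wiberg bond orders in the IAO basis, at B3LYP-D3(BJ)/def2-SVP. At the saddle point of the methoxy-bearing carbon at carbon path the reacting atoms form a ring of five atoms. How far has each new bond come there? C8-C4 stands at 24% of its change in bond order at the transition state of the methoxy-bearing carbon at carbon path, and N6-C5 stands at 19% of its change in bond order. The same question goes to the methoxy-bearing carbon at nitrogen path. C8-C5 stands at 21% of its change in bond order at the transition state of the methoxy-bearing carbon at nitrogen path, and N6-C4 stands at 10% of its change in bond order.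

With both saddle points in view, what is the verdict between the two? The methoxy-bearing carbon at nitrogen path is favoured over the methoxy-bearing carbon at carbon path, of the paths computed. In numbers, the barrier in electronic energy above the separated molecules at ωB97M-V/def2-TZVP//B3LYP-D3(BJ)/def2-SVP in the gas phase of the methoxy-bearing carbon at nitrogen path lies 1.5 kcal/mol below that of the methoxy-bearing carbon at carbon path.

Where along the path do these saddle points stand? The transition state is early in both paths. What share of the bond change has been made at each? The mean share of their change in bond order that the two forming bonds have made at the transition state of the methoxy-bearing carbon at nitrogen path, 15%, is smaller than that at the transition state of the methoxy-bearing carbon at carbon path, 21%. And how evenly do the two new bonds of a path share the change? The synchronicity at the transition state of the methoxy-bearing carbon at carbon path, 0.88, is larger than that at the transition state of the methoxy-bearing carbon at nitrogen path, 0.63.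

The products are a separate question. The reaction energy in electronic energy between the separate, relaxed molecules of the two sides at ωB97M-V/def2-TZVP//B3LYP-D3(BJ)/def2-SVP in the gas phase on the methoxy-bearing carbon at carbon path, -73.3 kcal/mol, is higher than that on the methoxy-bearing carbon at nitrogen path, -78.8 kcal/mol.

One check remains: the method that supplied the geometries also gives barriers of its own. The barrier in electronic energy above the separated molecules at B3LYP-D3(BJ)/def2-SVP in the gas phase on the methoxy-bearing carbon at nitrogen path, -0.7 kcal/mol, is lower than that on the methoxy-bearing carbon at carbon path, 1.0 kcal/mol.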